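`c1cc([C:6]2=[CH:10][C:1](=[O:3])[C:9](=[O:2])[O:4]2)co1`

A: Two bonds have to break here, O4-C9 and C9-C1, and no atoms that were apart become bonded: `c1cc([C:6]2=[CH:10][C:1](=[O:3])[C:9](=[O:2])[O:4]2)co1>>c1cc([C:6]([CH:10]=[C:1]=[O:3])=[O:4])co1.[C-:9]#[O+:2]`.

B: Walk me round the reactant.

A: The reactant `[O:3]=[C:1]1[CH:10]=[C:6](c2ccoc2)[O:4][C:9]1=[O:2]` has a five-membered ring with a furan ring as its substituent. Going round the ring we meet C6, C10, C1, C9 and O4, and O4 is bonded back to C6. The furan stands on C6, C10 carries the one hydrogen of the ring, C1 carries O3 and C9 carries O2.

B: So C9 is the atom between the two bonds that break?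

A: Yes. C9 is bonded to O4 on one side and to C1 on the other, and it keeps O2 alone. On the product side it stands as `[C-]#[O+]`. The other product is the open chain `[O:3]=[C:1]=[CH:10][C:6](=[O:4])c1ccoc1`, with the furan still on C6, O4 now a carbonyl oxygen on C6, and O3 on C1.

B: And the bonds that remain?

A: O4-C6 rises to a double bond, C1-C10 rises to a double bond, C9-O2 rises to a triple bond, and C10-C6 drops to a single bond. As drawn, from left to right, this step is a loss of carbon monoxide from a furan-2,3-dione to an alpha-oxoketene.

B: Then O4-C9 and C9-C1 are the pair to watch along the path.

A: Bond orders are Wiberg bond orders in the IAO basis. Unless something else is named, an energy here is an electronic energy at B3LYP-D3(BJ)/def2-SVP in the gas phase, and a barrier is counted from the minimum at the reactant end of the path. Look at O4-C9 and C9-C1: 27% into the stretch of the path in which the bonds change, the electronic energy at B3LYP-D3(BJ)/def2-SVP in the gas phase stands at 22.3 kcal/mol above the minimum at the reactant end of the path; O4-C9 is 1.82 Å long (bond order 0.50), C9-C1 is 1.81 Å long (0.65).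

B: Do the two bonds change together or one after the other?

A: Along the path C9-C1 lags behind O4-C9. Along the path the bonds change in one stage.

B: At which points of the stretch does each bond reach its midpoint?

A: O4-C9 is half changed at 27% of the stretch of the path in which the bonds change; C9-C1 is half changed at 42% of that stretch.

B: Where does the transition state lie?

A: The transition state comes at 49% of that stretch. Judged by how far the bond changes have come, the transition state is late.

B: Which of the two bonds has come further there?

A: At the transition state, O4-C9 is further along than C9-C1.

B: How high is that transition state?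

A: The calculation gives a barrier of 28.2 kcal/mol in electronic energy above the minimum at the reactant end of the path at B3LYP-D3(BJ)/def2-SVP in the gas phase. Beside it stands a barrier of 27.8 kcal/mol in electronic energy above the minimum at the reactant end of the path at ωB97M-V/def2-TZVP//B3LYP-D3(BJ)/def2-SVP in the gas phase.

B: And on the other side of the transition state?

A: Back to O4-C9 and C9-C1: 74% into the stretch of the path in which the bonds change, the electronic energy at B3LYP-D3(BJ)/def2-SVP in the gas phase stands at 26.0 kcal/mol above the minimum at the reactant end of the path; O4-C9 is 2.29 Å long (bond order 0.13), C9-C1 is 2.42 Å long (0.13). The point at 74% of that stretch is not the path's end: its energy stands 6.4 kcal/mol above the minimum at the product end of the path. The step comes out with a reaction energy of 19.6 kcal/mol in electronic energy between the minima at the two ends of the path at B3LYP-D3(BJ)/def2-SVP in the gas phase.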